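`C[c:4]1[n:10][cH:5][cH:11][n:1][n:2]1.CS/[CH:3]=[CH:6]/C`

Two bonds have to be made, C4-C6 and C11-C3. No bond breaks as drawn. C6-C3 drops to a single bond. N2-N1 rises to a double bond, and N10-C5 rises to a double bond. C4-N2, N1-C11, C4-N10 and C5-C11 each drop to a single bond.

Now the partners. `C[c:4]1[n:10][cH:5][cH:11][n:1][n:2]1` is a six-membered ring with a methyl group on C4 and hydrogens on C5 and C11. C4 and C11 stand across that ring from each other. `C/[CH:6]=[CH:3]/SC` has the methylthio group on C3 and a methyl group on C6. In `CS[C@@H:3]1[C@@H:11]2[CH:5]=[N:10][C@@:4](C)([N:2]=[N:1]2)[C@H:6]1C`, C3 and C6 bridge C11 and C4.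

I commit to the geometries. The saddle point and the minima on both sides were optimised at B3LYP-D3(BJ)/def2-SVP. Every other level here is a single point on those geometries.

Three questions are open. How high is the saddle point? What is the reaction energy? How far do these two numbers differ from level to level?

I fix my reference: what follows is electronic energy at B3LYP-D3(BJ)/def2-SVP in the gas phase wherever nothing else is named, with each barrier counted from the separated molecules. The calculation gives an 18.9 kcal/mol barrier in electronic energy above the separated molecules at B3LYP-D3(BJ)/def2-SVP in the gas phase. The whole step comes with a -11.5 kcal/mol reaction energy in electronic energy between the separate, relaxed molecules of the two sides at B3LYP-D3(BJ)/def2-SVP in the gas phase.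

Now I keep the functional and change the basis set alone. What happens to the numbers? The saddle point now stands at a 23.8 kcal/mol barrier in electronic energy above the separated molecules at B3LYP-D3(BJ)/def2-TZVP//B3LYP-D3(BJ)/def2-SVP in the gas phase. For the whole step I note a -5.7 kcal/mol reaction energy in electronic energy between the separate, relaxed molecules of the two sides at B3LYP-D3(BJ)/def2-TZVP//B3LYP-D3(BJ)/def2-SVP in the gas phase. Going from B3LYP-D3(BJ)/def2-SVP to B3LYP-D3(BJ)/def2-TZVP//B3LYP-D3(BJ)/def2-SVP, in electronic energy in the gas phase, raises the barrier, counted from the separated molecules, by 4.9 kcal/mol.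

Next I keep that basis set and change the functional. The single point on the saddle point yields a 22.8 kcal/mol barrier in electronic energy above the separated molecules at ωB97M-V/def2-TZVP//B3LYP-D3(BJ)/def2-SVP in the gas phase. The two sides of the step are separated by a -15.7 kcal/mol reaction energy in electronic energy between the separate, relaxed molecules of the two sides at ωB97M-V/def2-TZVP//B3LYP-D3(BJ)/def2-SVP in the gas phase. Going from B3LYP-D3(BJ)/def2-SVP to ωB97M-V/def2-TZVP//B3LYP-D3(BJ)/def2-SVP, in electronic energy in the gas phase, raises the barrier, counted from the separated molecules, by 3.9 kcal/mol.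

One level remains, and it differs from the geometry's own in both functional and basis set. Here the saddle point comes out with a 31.6 kcal/mol barrier in electronic energy above the separated molecules at B3LYP/6-31G(d)//B3LYP-D3(BJ)/def2-SVP in the gas phase. The whole step has a -0.5 kcal/mol reaction energy in electronic energy between the separate, relaxed molecules of the two sides at B3LYP/6-31G(d)//B3LYP-D3(BJ)/def2-SVP in the gas phase. Going from B3LYP-D3(BJ)/def2-SVP to B3LYP/6-31G(d)//B3LYP-D3(BJ)/def2-SVP, in electronic energy in the gas phase, raises the barrier, counted from the separated molecules, by 12.8 kcal/mol.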